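How high is the barrier for this step on palladium, and what does the drawing tell us before any energy appears? Here is the step: `[Pd+:4]([c:1]1n2ccncc2nc1-c1ccc(F)cc1)(<-[OH:3][B-:2]1([c:5]2ccc(F)cc2)OCCO1)<-[P:6](c1ccccc1)(c1ccccc1)c1ccccc1>>[Pd:4]([c:1]1c(-c2ccc(cc2)F)nc2cnccn12)(<-[OH:3][B:2]1OCCO1)(<-[P:6](c1ccccc1)(c1ccccc1)c1ccccc1)[c:5]1ccc(cc1)F`. The source of both energies and geometries is the neural network potential OrbMol v2. Start with palladium: Pd4 holds C1, a carbon of the fused imidazopyrazine, and the neighbouring ring carbon of that heterocycle carries a para-fluorophenyl group. The hydroxyl oxygen O3 sits on Pd4 through an arrow, giving both of its electrons to the metal. Pd4 carries triphenylphosphine through P6. Now boron: B2 carries O3, the oxygens of a glycol ester ring, and a second para-fluorophenyl group through C5. That ring on C5 is the group that moves. In kind, the step is a transmetalation from a bound boronate. The bond Pd4-C5 is completed, and C5-B2 is lost. In the end drawing, B2 holds its oxygens alone, and O3 still sits on Pd4 through its arrow.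

The drawing leaves some questions open. Where is C5 before the step begins? C5 already touches Pd4 at the start, though the drawing shows no bond between the two. What faces what around the metal at the top? Around Pd4, C5 faces P6 and O3 faces C1 at the top. How do the bonds at the moving carbon behave along the way? Pd4-C5 moves from 2.33 Å through 2.13 Å at the top to 2.04 Å. C5-B2 goes from 1.64 Å at the outset to 1.98 Å at the top. What happens at boron and on the oxygen link? At the outset B2-O3 is 1.56 Å, at the top 1.46 Å, at the finish 1.39 Å. The total of the angles between the oxygens at B2 moves from 324° through 341° at the top to 360°. And the phosphorus arm? Pd4-P6 is 2.25 Å at the outset, 2.31 Å at the top and 2.38 Å at the finish. The potential approximates ωB97M-V in def2-TZVPD. The angle P6-Pd4-C5 is 180° at the top and 177° at the finish.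

Now the energies. Gas-phase electronic energy is meant, counted from the starting minimum, except where stated. The step takes a climb of 9.8 kcal/mol in electronic energy to the saddle point. The barrier belongs to one initial conformer. The thermal treatment gives 8.9 kcal/mol as the free energy of activation at 298 K (Grimme's treatment of low modes). Counted from the start, the final form is 3.4 kcal/mol lower in electronic energy. The finish then faces a return barrier of 13.2 kcal/mol in electronic energy. In free energy at 298 K, end minus start is -4.4 kcal/mol. This is one step of the cycle, from a complex taken as formed.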